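A: On seeing `CC1(C)[C@@H]2CC[C@@]1(C)[C@H]([OH:1])[C@@H]2NC(=O)/C=C/c1ccccc1.Cn1cc[n+:2]([C:9](C)=O)c1.CC(C)C(=O)[O-:6]>>CC1(C)[C@@H]2CC[C@@]1(C)[C@H]([O:1][C:9](C)=O)[C@@H]2NC(=O)/C=C/c1ccccc1.CC(C)C(=O)[OH:6].Cn1cc[n:2]c1` the forecaster reasoned that the imidazolium would be an excellent leaving group. The step is an acyl transfer from an acyl imidazolium ion to an alcohol, with a carboxylate taking the proton.

B: Which atoms carry the change?

A: In the substrate O1 carries H1. In the acetyl methylimidazolium the acetyl carbon C9 sits on the ring nitrogen N2. O6 is the carboxylate oxygen of the isobutyrate. In the products O1 carries the acetyl group, the former H1 sits on O6, and N2 is a neutral ring nitrogen.

B: What did the forecaster have to work with?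

A: The forecaster saw the structures, the bonds that change, the method and what was asked, and no number.

B: What should the transition state look like?

A: The forecaster expected a clearly stretched C9-N2 because the leaving group should depart easily. It expected that bond to stop short of full cleavage.

B: And the proton?

A: The forecaster reasoned that attack on C9 would need alkoxide character at O1. It expected H1 to be pulled strongly toward O6 and to be shared between the two oxygens. The forecaster expected a clearly stretched O1-H1 as well.

B: What of the barrier?

A: In the forecaster's view the reactants would lie together as a tightly bound ion pair. It reasoned that the carboxylate would give up part of that binding as it turned to the proton, which would raise the barrier. It expected charge neutralisation and the very electrophilic acyl carbon to offset this.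

B: Now the calculation. What kind is it?

A: Both energies and geometries rest on a neural network potential named OrbMol v2. The potential imitates ωB97M-V/def2-TZVPD. A small network taught on like steps at the potential's target DFT level adjusted the electronic energies and left the geometries unchanged. Energies are gas-phase electronic energy, measured from the minimum on the reactant side; at the reactant end the molecules lie together as one complex.

B: How high is the climb?

A: The computation finds an activation barrier of 9.7 kcal/mol. The blind guess of 13.0 kcal/mol for the barrier lies 3.3 kcal/mol over the calculated value. The barrier counts from a single arrangement and conformer of the partners, and a lower one is not ruled out.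

B: And the energy between the two sides?

A: The step comes with a -24.8 kcal/mol reaction energy, between the path's two minima, where the products remain together as one complex.

B: Take the new bonds, O1-C9 and H1-O6.

A: The saddle point has O1-C9 at 1.93 Å in the transition structure and an H1-O6 distance of 1.18 Å at the transition state. The product side has O1-C9 at 1.35 Å at the path's product end and an H1-O6 distance of 1.01 Å in the path's last minimum.

B: How far has each bond changed at the saddle point?

A: The bond orders are Wiberg's, taken from GFN2-xTB. The forming bonds show an O1-C9 bond order of 0.35 in the transition structure and an H1-O6 bond order of 0.46. The breaking bonds show a C9-N2 bond order of 0.82 and an O1-H1 bond order of 0.36.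

B: Then the lengths of the breaking bonds, with C9-N2 to begin.

A: The reactant side has C9-N2 of length 1.47 Å at the path's start, and the saddle point has a C9-N2 distance of 1.52 Å at the saddle. The guess of 1.80 Å for C9-N2 is 0.28 Å longer than the calculated value.

B: And O1-H1?

A: Here the reactant side shows O1-H1 of length 0.98 Å at the reactant end of the path, and the computed saddle point shows an O1-H1 distance of 1.24 Å at the saddle point. The guess of 1.20 Å for O1-H1 is 0.04 Å shorter than the calculated value. The electronic energies hold no zero-point energy, while a hydrogen moves in this step. The drawing leaves out a hydrogen bond from the former H1 to N2, present at the end. The drawing leaves out a hydrogen bond from a hydrogen on nitrogen of the substrate that stays on its atom to O6, present at the start and at the saddle point. The path ends with the imidazole off the carbon, and a shallow adduct in between cannot be ruled out at the reference level.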